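How high is the barrier of this step, and what does that one number mean? Let us start with the drawing: `FC(F)(F)[C:5]([O:7][C@H:3](Cc1ccccc1)[CH:8]=[CH2:2])=[NH:4]>>FC(F)(F)[C:5](=[O:7])[NH:4][CH2:2]/[CH:8]=[CH:3]\Cc1ccccc1`. On the left, C5 carries the trifluoromethyl group, a double bond to N4 and a single bond to O7. O7 is bonded to C3, which carries a benzyl group and is joined to C8, and C8 and C2 form the terminal alkene. Across the arrow, N4-C2 forms and O7-C3 breaks. C5-O7 rises to a double bond and C3-C8 rises to a double bond, while N4-C5 drops to a single bond and C8-C2 drops to a single bond. At the transition state, N4, C5, O7, C3, C8 and C2 form a ring of six atoms, a chair. The step drawn here, read from left to right, is a [3,3]-sigmatropic rearrangement of an allylic imidate to an amide (the Overman type).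

From the structures one would expect a clearly downhill step, since a carbonyl group bonded to nitrogen should be more stable than an imino group bonded to oxygen. The forecaster reasoned that the alkene would gain a little by going from one substituent to two, and that the cis geometry of the product would cost a little. The forecaster judged the bond reorganization around the breaking carbon-oxygen bond to be intrinsically demanding. It reasoned that the trifluoromethyl group would make N4 a slightly weaker nucleophile, and that a pseudoaxial benzyl group on C3 would add a small increment. The forecaster concluded that the climb would be a hard one.

How high is it, then? One convention comes first: the level is ωB97M-V/def2-TZVP//B3LYP-D3(BJ)/def2-SVP in the gas phase and the energies are given in electronic energy, unless something else is named; a barrier is counted from the reactant at its lowest located minimum. The calculation arrives at a barrier in electronic energy above the reactant at its lowest located minimum at ωB97M-V/def2-TZVP//B3LYP-D3(BJ)/def2-SVP in the gas phase that comes to 39.2 kcal/mol. The blind forecast of 29.0 kcal/mol for the barrier in electronic energy above the reactant at its lowest located minimum at ωB97M-V/def2-TZVP//B3LYP-D3(BJ)/def2-SVP in the gas phase lies 10.2 kcal/mol under the calculated value.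

Your question also has a second answer, since a barrier depends on where the count starts. The minimum at the reactant end of the path is a starting point of its own. Here the calculation has a barrier in electronic energy above the minimum at the reactant end of the path at ωB97M-V/def2-TZVP//B3LYP-D3(BJ)/def2-SVP in the gas phase that comes to 34.2 kcal/mol.

Now the level of theory. Keeping the structures of the saddle point and of the minima on both sides as B3LYP-D3(BJ)/def2-SVP gave them, the barrier in electronic energy above the reactant at its lowest located minimum in the gas phase is 34.4 kcal/mol at B3LYP-D3(BJ)/def2-SVP, 33.2 kcal/mol at B3LYP/6-31G(d), 32.0 kcal/mol at B3LYP-D3(BJ)/def2-TZVP and 39.2 kcal/mol at ωB97M-V/def2-TZVP. Two of these values can also be read as shifts. In electronic energy in the gas phase, the change from B3LYP-D3(BJ)/def2-SVP to B3LYP/6-31G(d)//B3LYP-D3(BJ)/def2-SVP lowers the barrier, counted from the reactant at its lowest located minimum, by 1.2 kcal/mol. In electronic energy in the gas phase, the change from B3LYP-D3(BJ)/def2-SVP to B3LYP-D3(BJ)/def2-TZVP//B3LYP-D3(BJ)/def2-SVP lowers the barrier, counted from the reactant at its lowest located minimum, by 2.5 kcal/mol.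

The surrounding medium is the last thing to vary. Going from the gas phase to a conductor-like polarizable continuum model of acetonitrile at B3LYP-D3(BJ)/def2-SVP, in electronic energy, lowers the barrier, counted from the reactant at its lowest located minimum, by 2.8 kcal/mol, and going from the gas phase to the SMD (solvation model based on density) continuum model of acetonitrile at B3LYP-D3(BJ)/def2-SVP, in electronic energy, lowers the barrier, counted from the reactant at its lowest located minimum, by 3.4 kcal/mol. Going from the gas phase to a conductor-like polarizable continuum model of toluene at B3LYP-D3(BJ)/def2-SVP, in electronic energy, lowers the barrier, counted from the reactant at its lowest located minimum, by 1.5 kcal/mol, and going from the gas phase to the SMD (solvation model based on density) continuum model of toluene at B3LYP-D3(BJ)/def2-SVP, in electronic energy, lowers the barrier, counted from the reactant at its lowest located minimum, by 2.1 kcal/mol.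

That leaves the place where the step leads, the amide `O=C(NC/C=C\Cc1ccccc1)C(F)(F)F`. The step ends with a reaction energy of -16.5 kcal/mol in electronic energy between the minima at the two ends of the path at ωB97M-V/def2-TZVP//B3LYP-D3(BJ)/def2-SVP in the gas phase. Beside it stands a reaction energy of -19.3 kcal/mol in electronic energy between the minima at the two ends of the path at B3LYP-D3(BJ)/def2-SVP in the gas phase. The third figure is a reaction energy of -15.6 kcal/mol in electronic energy between the separate, relaxed molecules of the two sides at ωB97M-V/def2-TZVP//B3LYP-D3(BJ)/def2-SVP in the gas phase. The blind forecast of -16.0 kcal/mol for the reaction energy in electronic energy between the separate, relaxed molecules of the two sides at ωB97M-V/def2-TZVP//B3LYP-D3(BJ)/def2-SVP in the gas phase lies 0.4 kcal/mol under the calculated value and counts as a hit.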